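`CC(C)O[C@H:8]1[CH:3]=[CH:4][CH2:6][S:2]1(=O)=O`

Bonds among C8, C3, C4, C6 and S2 are the ones to be made and broken here: `CC(C)O[C@H:8]1[CH:3]=[CH:4][CH2:6][S:2]1(=O)=O>>CC(C)O/[CH:8]=[CH:3]\[CH:4]=[CH2:6].O=[S:2]=O`. As drawn, from left to right, this step is a cheletropic loss of sulfur dioxide from a 3-sulfolene to a diene.

The reactant, `CC(C)O[C@H]1C=CCS1(=O)=O`, is a five-membered ring of four carbons and one sulfur. The sulfur carries two oxygens, each drawn with a double bond, and the ring holds one carbon-carbon double bond. That is all the unsaturation in the carbon part of the molecule.

Now the atoms by label. S2 sits between C8 and C6, and these are its only two links to carbon. C8-S2 breaks. C6-S2 breaks. Those are the two bonds that break, and both of them end at S2. No pair of atoms that starts unbonded ends up bonded, so what gets made here is double-bond character within the carbon chain. C8-C3 rises to a double bond, C4-C6 rises to a double bond, and C3-C4, the double bond of the ring, drops to a single bond. The four carbons stay joined in the same sequence throughout: C8, C3, C4, C6.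

The groups on those atoms differ from one end of the chain to the other. C8 bears one hydrogen and an isopropoxy group, joined through its oxygen, and it is the stereocentre of the reactant as drawn. C6 is a methylene group, with two hydrogens and no other substituent. C3 and C4 each bear one hydrogen. The carbon that holds the ether oxygen is therefore one of the two carbons bonded to S2, and the other holds only hydrogens.

Two molecules come out of the one reactant. The first, `[CH2:6]=[CH:4]/[CH:3]=[CH:8]\OC(C)C`, is an open chain of four carbons with two double bonds, a methylene group at C6 and the isopropoxy group still on C8, which is no longer a stereocentre. The second, `O=[S:2]=O`, is S2 with its two oxygens, now free of carbon. The isopropyl group itself and its bond to oxygen stay as drawn on both sides of the reaction.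

How far a bond has come means the share that it has made of its change in Wiberg bond order between the path's two ends; energies are electronic, at B3LYP-D3(BJ)/def2-SVP, in the gas phase, counted from the minimum at the reactant end of the path. The step has a barrier of 13.7 kcal/mol and a reaction energy of -5.7 kcal/mol. The saddle point in numbers: C8-S2 2.45 Å (bond order 0.28) and C6-S2 2.09 Å (bond order 0.51). At the saddle point the two breaking bonds have come 47% of their way on the mean; its class, 408 steps computed alike, has a median of 54%, with eight of ten from 50% to 58%: this step lies under the lower end of that span. These steps split at their median reaction energy, +1.1 kcal/mol: the half with the lower reaction energies has its saddle points at a median of 54%, the other half at 55%: within a point of each other: in this class the two halves do not part; this step is of the half with the lower reaction energies. Taken class by class, 87 classes computed alike: the classes' saddle points lie at a median of 27% in the third with the most downhill median reaction energies (-107.9 kcal/mol to -31.5 kcal/mol), 39% in the middle third, 51% in the third at the uphill end (-9.5 kcal/mol to +39.7 kcal/mol); this step's class, at +1.1 kcal/mol, belongs to the last third; for related steps textbooks know this direction, the more downhill the earlier the saddle point, as the Hammond postulate. Eight of ten or more of the steps of this step's class keep within 4 points of its median; allow for as much on a next step of the class. With the geometries unchanged, a better level, ωB97M-V/def2-TZVP, gives this step a barrier of 27.6 kcal/mol. For steps of this kind ωB97M-V/def2-TZVP puts the reaction energy about 13 kcal/mol higher than B3LYP-D3(BJ)/def2-SVP does, which would make it about +7 kcal/mol for this step. In electronic energy the step is therefore uphill, not downhill. At ωB97M-V/def2-TZVP the median reaction energy for this step's class would be about +14 kcal/mol in place of +1.1 kcal/mol.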